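`C[C@@H:5]1[CH:9]=[C:3](C2CCCC2)[CH2:4][C:8](=O)[O:6]1`

I start with what hangs on the ring in this reaction: a methyl group sits on C5 and a cyclopentyl group sits on C3, `C[C@@H:5]1[CH:9]=[C:3](C2CCCC2)[CH2:4][C:8](=O)[O:6]1>>C/[CH:5]=[CH:9]\[C:3](C1CCCC1)=[CH2:4].O=[C:8]=[O:6]`. C5 is also bonded to the ring oxygen O6 and to C9, and C9 is joined to C3 by the ring's double bond. C4 is a methylene group between C3 and the carbonyl carbon C8. The ring has six atoms, and C8 and O6 are neighbours in it.

The step drawn here, read from left to right, is a retro-hetero-Diels-Alder loss of carbon dioxide from a 3,6-dihydro-2-pyranone to a diene.

Two bonds break: C4-C8 and C5-O6. C8 leaves with O6 and the carbonyl oxygen as carbon dioxide. O6-C8 rises to a double bond. In the carbon chain that stays behind, C3-C9 drops to a single bond, while C4-C3 and C9-C5 each rise to a double bond.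

That leaves plenty to ask. Do the two bonds go in a single event, or does one go and leave a intermediate to wait for the other? Which has come further at the transition state? How high is the climb?

The path runs in one stage. We begin with C4-C8 measuring 1.52 Å at the reactant end of the path and C5-O6 measuring 1.44 Å. The optimised saddle point has 1.74 Å for C4-C8 and 2.30 Å for C5-O6 at the transition state.

How far has each bond really gone? The charges are IAO charges and the bond orders are of Wiberg's kind, in the IAO basis, at B3LYP-D3(BJ)/def2-SVP. The bond order of C4-C8 at the transition state, 0.65, is larger than that of C5-O6, 0.21. In terms of progress, C4-C8 stands at 32% of its change in bond order at the transition state, while C5-O6 stands at 76% of its change in bond order. Along the path C4-C8 lags behind C5-O6. Across the pair, on average the two breaking bonds stand at 54% of their change in bond order at the transition state, and the transition state is central.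

Does O6 pick up charge as it parts from C5? The calculation has O6 with a charge of -0.34 e at the reactant end of the path and O6 with a charge of -0.47 e at the transition state. The carbon on the other side of that bond shows C5 with a charge of 0.09 e at the reactant end of the path and C5 with a charge of 0.06 e at the transition state.

Now the cost of the step. Throughout, energies are given in free energy (harmonic, 1 atm) at ωB97M-V/def2-TZVP//B3LYP-D3(BJ)/def2-SVP in the gas phase and a barrier is counted from the reactant at its lowest located minimum, unless something else is named. The ring has to get over a barrier that comes to 44.4 kcal/mol above the reactant at its lowest located minimum, in free energy (harmonic, 1 atm) at ωB97M-V/def2-TZVP//B3LYP-D3(BJ)/def2-SVP in the gas phase.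

Where does the step end, once `C=C(/C=C\C)C1CCCC1` and `O=C=O` have formed? It finishes with a reaction energy of -7.4 kcal/mol between the separate, relaxed molecules of the two sides, in free energy (harmonic, 1 atm) at ωB97M-V/def2-TZVP//B3LYP-D3(BJ)/def2-SVP in the gas phase.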